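Read from the drawing, `COC(=O)[c:5]1[n:11][cH:4][cH:9][n:7][n:8]1.CC[C:1](C)=[CH2:10]>>CC[C@:1]1(C)[C@H:9]2[CH:4]=[N:11][C@:5](C(=O)OC)([N:8]=[N:7]2)[CH2:10]1` puts a methyl ester group on one reacting ring carbon and a methyl and an ethyl group on one reacting alkene carbon. As drawn, from left to right, this step is a Diels-Alder reaction of an azine with an alkene.

The azine `COC(=O)[c:5]1[n:11][cH:4][cH:9][n:7][n:8]1` is a six-membered ring of three nitrogen atoms and three carbon atoms, running C5, N11, C4, C9, N7, N8 and back to C5. C5 stands between N11 and N8 and carries the ester group. C4 and C9 each carry one hydrogen, and N7 and N8 are direct neighbours. The two reacting ring atoms are C5 and C9, and they are separated by N11 and C4 on one side of the ring and by N8 and N7 on the other. The alkene `CC[C:1](C)=[CH2:10]` has a methylene end, C10, doubly bonded to C1, and C1 carries the methyl group and the ethyl group.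

Two bonds form: C5-C10 joins the ester-bearing ring carbon to the methylene end, and C9-C1 joins the ring carbon that carries hydrogen to the alkene carbon that carries the two alkyl groups. C10-C1 drops to a single bond. In the azine ring, C5-N8 drops to a single bond, N7-C9 drops to a single bond, C5-N11 drops to a single bond and C4-C9 drops to a single bond. N8-N7 rises to a double bond, and N11-C4 rises to a double bond.

The product `CC[C@:1]1(C)[C@H:9]2[CH:4]=[N:11][C@:5](C(=O)OC)([N:8]=[N:7]2)[CH2:10]1` is bicyclic, with C5 and C9 as bridgeheads joined by three two-atom bridges. C5 now bears the ester group, N8, N11 and C10; C9 bears its hydrogen, N7, C4 and C1; and C1 bears the methyl group, the ethyl group, C9 and C10.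

Geometries from B3LYP-D3(BJ)/def2-SVP; on them electronic energies in the gas phase, barriers from the separated molecules. This step's barrier is 17.9 kcal/mol at M06-2X/def2-TZVP and 17.7 kcal/mol at ωB97M-V/def2-TZVP: it moves by -0.2 kcal/mol. In its class, 221 steps computed alike, the same change comes to +0.3 kcal/mol in the median and to between -0.1 kcal/mol and +0.6 kcal/mol in eight of ten: this step lies under the lower end of that span. A small median move, +0.3 kcal/mol: on a next step of this class computed alike allow for 0.4 kcal/mol around the barrier at M06-2X/def2-TZVP with the median added: so near the sum came to the barrier at ωB97M-V/def2-TZVP in eight of ten or more of these steps. This step's own sum, 18.2 kcal/mol, misses its barrier at ωB97M-V/def2-TZVP by 0.5 kcal/mol: more than the allowance.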